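Only one group differs between these two reactions. In `C[C:4]#[N+:5][O-:3]` a methyl group is bonded to C4, and in `FC(F)(F)[C:4]#[N+:5][O-:3]` a trifluoromethyl group takes its place. The other partner, `O=C1CCC[CH:9]=[C:2]1Cl`, is untouched. C4 is itself one of the reacting atoms. It closes the new bond C4-C2 to the chlorine-bearing carbon of the ring, while the oxygen at the other end of the three-atom unit closes the new bond O3-C9. The reaction of the methyl member reads `C[C:4]#[N+:5][O-:3].O=C1CCC[CH:9]=[C:2]1Cl>>C[C:4]1=[N:5][O:3][C@H:9]2CCCC(=O)[C@@:2]12Cl`. The varied group therefore sits directly on an atom that gains a bond, and three bonds away from O3.

What has to be known before anything is said about this change? How high is each barrier? How far has each new bond come at the saddle point, where the reacting atoms form a ring of five? Where does each reaction end?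

Any answer in energy needs its terms stated beforehand: what follows is electronic energy at ωB97M-V/def2-TZVP on geometries from B3LYP-D3(BJ)/def2-SVP in the gas phase wherever nothing else is named, with each barrier counted from the separated molecules. With that settled, the calculation finds that from the trifluoromethyl member to the methyl member the barrier in electronic energy above the separated molecules at ωB97M-V/def2-TZVP//B3LYP-D3(BJ)/def2-SVP in the gas phase goes down by 2.9 kcal/mol, from 12.3 kcal/mol to 9.4 kcal/mol.

A barrier alone tells nothing about the shape of the saddle point. To ask about bonds a yardstick is needed, and by bond order is meant the Wiberg bond order in the IAO basis, at B3LYP-D3(BJ)/def2-SVP. The varied group stands on C4. The bond to ask about next is C4-C2, along with the overall measures of how the two new bonds develop. Here the two members are about the same in the mean share of their change in bond order that the two forming bonds have made, the share of its change in bond order that C4-C2 has made and the synchronicity, all at the transition state. On the position along the path, the transition state is early in both members.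

What about the bond at the other end, away from the varied group? For O3-C9 the computed bond orders say that the share of its change in bond order that O3-C9 has made at the transition state of the trifluoromethyl member, 26%, is smaller than that at the transition state of the methyl member, 34%. Within the methyl member the two new bonds can be set against each other, and at the transition state of the methyl member, O3-C9 and C4-C2 are about equally far along.

Where does each step end? Both products hold the same new five-membered ring fused to the six-membered ketone ring, and the reaction energy in electronic energy between the separate, relaxed molecules of the two sides at ωB97M-V/def2-TZVP//B3LYP-D3(BJ)/def2-SVP in the gas phase for the methyl member, -43.9 kcal/mol, is higher than that for the trifluoromethyl member, -48.8 kcal/mol.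

One question remains for a sceptic. How does the pair look at the level that supplied the geometries? There, the barrier in electronic energy above the separated molecules at B3LYP-D3(BJ)/def2-SVP in the gas phase for the trifluoromethyl member, 7.7 kcal/mol, is higher than that for the methyl member, 5.4 kcal/mol.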